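What can I read off the structures about this ketone, and which bonds change as it gives up carbon monoxide?

Start with the groups on and next to the reacting atoms, in the reaction as drawn: `COc1cccc([C:9]2=[C:4](C(F)(F)F)[CH2:3][C:7](=[O:2])[CH2:5]2)c1>>COc1cccc([C:9]([C:4](C(F)(F)F)=[CH2:3])=[CH2:5])c1.[C-:7]#[O+:2]`. As drawn, from left to right, this step is a cheletropic loss of carbon monoxide from a cyclic ketone to a diene.

The reactant is a ketone whose ring holds five atoms: C9, C4, C3, C7 and C5. C7 is the carbonyl carbon, double-bonded to O2, and it has a methylene neighbour on each side, C3 and C5. The other two ring atoms, C4 and C9, are joined by the ring's carbon-carbon double bond. C4 carries the trifluoromethyl group and is bonded to C3. C9 carries a phenyl ring and is bonded to C5, and that phenyl ring has a methoxy group in the meta position relative to C9. Neither substituent sits on C7, C3 or C5. The hydrogens take no part in the change: C3 and C5 each bear two in the reactant and two in the product.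

Two bonds break, C3-C7 and C5-C7, and both are bonds to the carbonyl carbon. With them the ring opens, and C7 and O2 stand apart as a molecule of two atoms. C7-O2, a double bond in the ketone, is a triple bond in carbon monoxide, with a formal negative charge on C7 and a formal positive charge on O2.

In the other product, an open-chain diene, C3-C4 rises to a double bond, C9-C5 rises to a double bond, and C4-C9 drops to a single bond. C3 and C5 are now its methylene ends, while C4 bears the trifluoromethyl group and C9 the methoxy-substituted phenyl ring.

Counted from the reactant at its lowest located minimum; in this class one molecule passes through the saddle point; all at B3LYP-D3(BJ)/def2-SVP, geometries and harmonic frequencies too, as an ideal gas at 298.15 K and 1 atm. From electronic to Gibbs free energy a barrier adds three changes: zero-point energy, thermal enthalpy, and entropy times minus the temperature. This reaction's barrier: 55.9 kcal/mol in electronic energy, 53.1 kcal/mol in free energy; the correction is -2.8 kcal/mol. The entropy term alone comes to -0.7 kcal/mol: a single molecule keeps its translation and nearly all its rotation on the way to the saddle point. 383 reactions of the class are counted: their median correction is -3.0 kcal/mol, and four of five run from -3.6 kcal/mol to -2.4 kcal/mol; here it lies inside that range. For a further reaction of the class: its electronic barrier less 3.0 kcal/mol, margin 0.6 kcal/mol: enough in at least four of five counted reactions. 55.9 kcal/mol less 3.0 kcal/mol leaves 52.9 kcal/mol; computed: 53.1 kcal/mol; the gap, 0.2 kcal/mol, lies inside the margin.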